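Look at the step as drawn, with its labels: `C1C[C:5](=[O+:4][O-:9])C1.COCC1([SH:8])CC1>>COCC1([S:8][C:5]2([O:4][OH:9])CCC2)CC1`. As drawn, from left to right, this step is an addition of the S-H bond of a single thiol molecule across a carbonyl oxide, computed in the gas phase. C5-S8 and O9-H8 have to be made, and S8-H8 has to be broken. C5-O4 drops to a single bond. What do you have on the left? Two molecules. The carbonyl oxide is built on a four-membered carbon ring. One ring carbon, C5, carries O4 by a double bond; O4 has a formal plus charge and is bonded to O9, which has a formal minus charge. The thiol is built on a three-membered carbon ring. One carbon of that ring bears two substituents: S8 with its H8, and a methoxymethyl group. And on the right? You find one neutral molecule, in which S8 is a sulfide sulfur linking the two rings. Where does H8 go? H8 passes from S8 to O9, and O4 and O9 now make up a hydroperoxide group on C5. What surrounds C5 in the product? Two ring carbons, O4 and S8, each by a single bond. Neither formal charge remains on the product side. By reaction energy is meant the difference between the separate, relaxed molecules of the two sides; the comparison is of electronic energies in the gas phase; the geometries come from B3LYP-D3(BJ)/def2-SVP and stay the same at both levels. This step's reaction energy is -53.4 kcal/mol at B3LYP-D3(BJ)/def2-SVP and -45.3 kcal/mol at B3LYP-D3(BJ)/def2-TZVP; that is a shift of +8.1 kcal/mol. Within the class, over 92 counted steps, the shift has its median at +6.0 kcal/mol; +5.2 kcal/mol to +7.4 kcal/mol holds eight of ten; among those counted, this step lies over that span. Given a further step of the class, add 6.0 kcal/mol to the value at B3LYP-D3(BJ)/def2-SVP, and the result estimates that step's reaction energy at B3LYP-D3(BJ)/def2-TZVP; 1.4 kcal/mol is the margin (how far that span reaches from its median); the margin is on the shift between the two levels alone, not on how accurate either level is. For this step the rule yields -53.4 kcal/mol plus 6.0 kcal/mol, that is -47.4 kcal/mol; the value computed at B3LYP-D3(BJ)/def2-TZVP is -45.3 kcal/mol; the two values lie 2.1 kcal/mol apart, outside the margin; the rule aside, 8.1 kcal/mol separates the value at B3LYP-D3(BJ)/def2-SVP from the value at B3LYP-D3(BJ)/def2-TZVP.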